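On seeing `C[C@@:3]1(O)C[CH:4]=[C:6](O)[C:5]1=O` set beside `C[C@@:3]1(O)C[C@@H:4]1[C:6](O)=[C:5]=O`, the forecaster thought of an alkyl group shifting across a three-carbon unit. As drawn, the reactant is a five-membered ring in which C3 carries a methyl group and a hydroxyl group and is bonded to the carbonyl carbon C5. In the product C3 belongs to a three-membered ring, and C5 stands outside it as the centre of a cumulated carbon-carbon-oxygen unit that starts at C6. The labelled reaction is `C[C@@:3]1(O)C[CH:4]=[C:6](O)[C:5]1=O>>C[C@@:3]1(O)C[C@@H:4]1[C:6](O)=[C:5]=O`. C3-C5 breaks and C3-C4 forms. The drawn double bond C6-C4 drops to a single bond, while C5-C6 rises to a double bond.

The forecaster reasoned that a thermal shift of this kind would lack an easy orbital pathway. It therefore expected the barrier to be very high. The forecaster argued that the hydroxyl on C6 and the groups on C3 could soften the climb somewhat, but that they could not rescue the geometry. The forecaster judged the product to be much poorer in stability than the reactant, since a conjugated ring ketone would be traded for a small ring and a cumulated unit. From this loss it inferred that the saddle point should look like the product. The new contact C3-C4 was expected to be already close. The old contact C3-C5 was expected to be stretched but still within bonding reach, with the migrating carbon bridging both ends.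

Now to the calculation, geometry before energy. At the saddle point the reacting atoms C3, C4, C6 and C5 form a ring of four, and the optimised structure has a single imaginary frequency of 488i cm-1. The forming contact is found as a C3-C4 distance of 2.14 Å at the transition state, against a C3-C4 distance of 1.53 Å at the product end of the path. The blind forecast of 2.05 Å for C3-C4 at the transition state is 0.09 Å shorter than the calculated value and counts as a hit. The breaking bond starts from a C3-C5 distance of 1.53 Å at the reactant end of the path and appears at the saddle point as a C3-C5 distance of 2.36 Å at the transition state. On this second distance, the forecast of 2.15 Å for C3-C5 is 0.21 Å shorter than the calculated value.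

How high does this structure lie? Throughout what comes next, energies are given in electronic energy at ωB97M-V/def2-TZVP//B3LYP-D3(BJ)/def2-SVP in the gas phase, unless something else is named, and a barrier is counted from the minimum at the reactant end of the path. The two ends of the path are separated by a reaction energy in electronic energy between the minima at the two ends of the path at ωB97M-V/def2-TZVP//B3LYP-D3(BJ)/def2-SVP in the gas phase that comes to 48.2 kcal/mol. The climb itself comes out as a 90.4 kcal/mol barrier in electronic energy above the minimum at the reactant end of the path at ωB97M-V/def2-TZVP//B3LYP-D3(BJ)/def2-SVP in the gas phase. For the height, the blind forecast of 55.0 kcal/mol for the barrier in electronic energy above the minimum at the reactant end of the path at ωB97M-V/def2-TZVP//B3LYP-D3(BJ)/def2-SVP in the gas phase lies 35.4 kcal/mol under the calculated value.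

What remains is where on the path the saddle point stands. For this question, bond orders are Wiberg bond orders in the IAO basis and charges are IAO charges, at B3LYP-D3(BJ)/def2-SVP. In these terms C3-C4 has covered 43% of the way to its product bond order at the transition state, and C3-C5 has covered 76% of the way to its product bond order. Over both bonds, the two forming and breaking bonds have made 59% of their change in bond order on average. As to the position, the blind forecast that the transition state would be late does not hold: this is a central transition state.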